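Let us begin with what the forecaster could see: the two structures, the bonds that change, the level, the medium and the question asked. It could see no number of the calculation. We put the step on the board as drawn: `C/[CH:2]=[CH:3]/[CH:8]=[CH:7]/Cl.CN(C)C(=O)C[CH:6]=[O:1]>>CN(C)C(=O)C[C@@H:6]1[C@@H:7](Cl)[CH:8]=[CH:3][C@@H:2](C)[O:1]1`.

As drawn, from left to right, this step is a hetero-Diels-Alder reaction of a diene with a heterodienophile.

Partner A is `C/[CH:2]=[CH:3]/[CH:8]=[CH:7]/Cl`, which bears C2, C3, C7 and C8, and partner B is `CN(C)C(=O)C[CH:6]=[O:1]`, which bears O1 and C6. In partner A, C7 carries the chlorine and C2 carries the methyl group, with C3 and C8 between them. In partner B, C6 is the aldehyde carbon, O1 is its oxygen, and a methylene links C6 to the dimethylamide group. Two bonds form, C7-C6 and C2-O1, and they close a six-membered ring that holds O1. C8-C3 rises to a double bond, while C7-C8, C3-C2 and C6-O1 each drop to a single bond.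

Now we follow the forecaster's thinking. The forecaster reasoned that partner B would be a weak component, with only the amide group one carbon away to activate its carbonyl. It expected the chlorine on C7 to lower the donor strength of partner A. It expected the methyl on C2 to raise that strength only modestly. With no Lewis acid in the drawing, the barrier should stand above that of a cycloaddition between activated all-carbon partners. The forecaster argued that carbon-carbon overlap should be strong at long range, and that the carbonyl carbon should be the electrophilic site. The oxygen should bind later, on account of its lone pairs and contracted orbitals. The forecaster concluded that C7-C6 would be clearly shorter than C2-O1 at the transition state. It judged that the bond orders would lie between reactant and product values, and that the transition state would be central.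

Now we turn to the calculation, and we take the shape of the path to start with. The path has a single stage. How high is the climb? The level is ωB97M-V/def2-TZVP//B3LYP-D3(BJ)/def2-SVP in the gas phase, the energies are given in electronic energy and a barrier is counted from the separated molecules, unless something else is named. We begin with a barrier that comes to 12.4 kcal/mol in electronic energy above the separated molecules at B3LYP-D3(BJ)/def2-SVP in the gas phase. The figure to compare is a barrier that comes to 19.0 kcal/mol in electronic energy above the separated molecules at ωB97M-V/def2-TZVP//B3LYP-D3(BJ)/def2-SVP in the gas phase. The blind forecast of 29.0 kcal/mol for the barrier in electronic energy above the separated molecules at ωB97M-V/def2-TZVP//B3LYP-D3(BJ)/def2-SVP in the gas phase proved 10.0 kcal/mol too high.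

The step as a whole carries a -29.7 kcal/mol reaction energy in electronic energy between the separate, relaxed molecules of the two sides at ωB97M-V/def2-TZVP//B3LYP-D3(BJ)/def2-SVP in the gas phase. What does the saddle-point geometry ask of each partner? The electronic distortion energy of partner A at B3LYP-D3(BJ)/def2-SVP in the gas phase, 27.4 kcal/mol, is larger than that of partner B, 16.6 kcal/mol. Set against those costs stands an electronic interaction energy of -31.5 kcal/mol between the two distorted partners at the transition state at B3LYP-D3(BJ)/def2-SVP in the gas phase.

Next come the orbitals of the two partners. We write the HOMO of partner A at -6.2 eV at B3LYP-D3(BJ)/def2-SVP beside the LUMO of partner B at -1.1 eV at B3LYP-D3(BJ)/def2-SVP. The gap from the HOMO of partner B to the LUMO of partner A at B3LYP-D3(BJ)/def2-SVP, 5.6 eV, is larger than the gap from the HOMO of partner A to the LUMO of partner B at B3LYP-D3(BJ)/def2-SVP, 5.1 eV.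

What happens to the charge? Bond orders are Wiberg bond orders in the IAO basis and charges are IAO charges, at B3LYP-D3(BJ)/def2-SVP. Partner A has given up 0.22 e of charge at the transition state, and partner B has taken up 0.22 e of charge at the transition state. On the carbonyl oxygen we compare O1 with a charge of -0.39 e at the reactant end of the path with O1 with a charge of -0.48 e at the transition state. At the methyl-bearing end of the diene we compare C2 with a charge of -0.10 e at the reactant end of the path with C2 with a charge of 0.04 e at the transition state.

Let us draw the saddle point itself. It is the exo one, and its reacting atoms form a ring of six. For the carbon-carbon contact the optimised structure has C7-C6 at 2.04 Å. The forecast of 2.08 Å for C7-C6 proved 0.04 Å too long, which counts as a hit. On the board beside it we write C7-C6 at 1.55 Å at the product end of the path. For the carbon-oxygen contact the calculation places C2-O1 at 2.04 Å at the transition state. The forecast of 2.25 Å for C2-O1 proved 0.21 Å too long. Beside that we write C2-O1 at 1.43 Å at the product end of the path.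

How far have the bonds come at the saddle point? Along the diene carbons we read a bond order of 1.45 for C8-C3 at the transition state, a bond order of 1.37 for C7-C8 and a bond order of 1.40 for C3-C2. The carbonyl shows a bond order of 1.41 for C6-O1. For the new bonds, the bond order of C7-C6 at the transition state, 0.47, is larger than that of C2-O1, 0.34. C7-C6 has made 49% of its change in bond order at the transition state, and C2-O1 has made 36% of its change in bond order. On average the two forming bonds stand at 42% of their change in bond order, and the calculation reports a synchronicity of 0.86 at the transition state. The blind forecast that the transition state would be central holds: the saddle point is central.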